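`Fc1cc(C2[CH2:3][N:2]([C:4](=[O:1])[CH2:6]CC(F)(F)F)[CH2:5]2)cc(F)c1F`

Begin at the far end of the drawing, with the phenyl ring that carries fluorine on adjacent carbons, and follow its bond into the azetidine ring. The ring carbon holding the aryl group has no label. Its neighbours, C3 and C5, are methylene carbons, and each is bonded to N2, the ring nitrogen. From N2 the walk crosses to C4, the carbonyl carbon, which holds O1 and C6. From C6 a methylene chain runs out to a trifluoromethyl group, the other end of the molecule.

No bond forms or breaks: this is a rotation about the carbon-nitrogen bond of a tertiary amide. The moving part is C4-N2, with the carbonyl unit of O1, C4 and C6 on the acyl side and the azetidine ring, led by C3 and C5, on the nitrogen side. OrbMol v2, a neural network potential, gave the numbers. The drawing makes C3 and C5 equivalent: the two ends differ only in how the rest is folded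

The drawing leaves several matters open. Which ring carbon stands beside O1 at each end of the motion? Where do C3 and C5 go as the carbonyl unit passes them? What happens to the axis itself, and does N2 keep its shape on the way over? Do the other bonds at C4 respond? What does the passage cost, and do the ends differ in energy?

The side of O1 is held by C3 in the first minimum and by C5 in the second minimum. In the first minimum the dihedral angle O1-C4-N2-C5 is about -160°, at the transition state 51°, in the second minimum about -15°. At the transition state the torsion O1-C4-N2-C3 comes to -51°; it is about -15° in the first minimum and about -160° in the second minimum. At the transition state both groups on N2 lean toward O1, one on each face of the carbonyl plane.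

The axis and its nitrogen come next. At the transition state C4-N2 comes to 1.44 Å; it is 1.35 Å in the first minimum and 1.35 Å in the second minimum. The total of the bond angles around N2 goes from 353° in the first minimum to about 320° at the transition state and to 354° in the second minimum. The bond can also turn with the nitrogen pyramid inverted; that saddle point was not computed.

The remaining bonds at C4 complete the geometry. C4-O1 is 1.22 Å in the first minimum, 1.21 Å at the transition state and 1.22 Å in the second minimum. C4-C6 goes from 1.52 Å in the first minimum to 1.50 Å at the transition state and to 1.52 Å in the second minimum.

The energies come last. Numbers mean electronic energy, gas phase, with barriers from the starting form. The passage between the minima runs over a saddle point 13.9 kcal/mol above the start. Only one starting conformer was followed. 0.2 kcal/mol parts the two ends, which count as level. The potential mimics ωB97M-V/def2-TZVPD.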